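What has to be made and what broken in `COc1cccc([C:4]2=[CH:2][CH2:9][C:3](=[O:1])[C@H:5]2C)c1>>COc1cccc(/[C:4]([CH:2]=[CH2:9])=[CH:5]\C)c1.[C-:3]#[O+:1]`? Two bonds break, C9-C3 and C5-C3, and C3 leaves with O1 as carbon monoxide. C3-O1 rises to a triple bond, and among the atoms left behind, C9-C2 rises to a double bond, C4-C5 rises to a double bond, and C2-C4 drops to a single bond. The ring of the ketone holds five atoms. The methoxyaryl group stays on C4 and the methyl group stays on C5.

As drawn, from left to right, this step is a cheletropic loss of carbon monoxide from a cyclic ketone to a diene.

A careful reader wants three things settled before accepting any figure for this step. How high does the saddle point stand above the ketone? High in which kind of energy? And by which level of theory? One saddle point can carry several numbers, each correct for what it counts, so no figure is worth anything until its terms are known.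

To begin, the terms have to be fixed: unless something else is named, an energy here is an electronic energy at ωB97M-V/def2-TZVP on geometries from B3LYP-D3(BJ)/def2-SVP in the gas phase, and a barrier is counted from the reactant at its lowest located minimum. The calculation arrives at a barrier of 55.7 kcal/mol in electronic energy above the reactant at its lowest located minimum at ωB97M-V/def2-TZVP//B3LYP-D3(BJ)/def2-SVP in the gas phase.

That figure leaves the vibrations out, so what happens once they enter? The zero-point correction brings a barrier of 53.0 kcal/mol in electronic energy with zero-point energy above the reactant at its lowest located minimum at ωB97M-V/def2-TZVP//B3LYP-D3(BJ)/def2-SVP in the gas phase. Going from electronic energy to electronic energy with zero-point energy at B3LYP-D3(BJ)/def2-SVP in the gas phase lowers the barrier, counted from the reactant at its lowest located minimum, by 2.6 kcal/mol.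

What of the thermal terms? The next kind of energy is enthalpy, with a barrier of 53.5 kcal/mol in enthalpy above the reactant at its lowest located minimum at ωB97M-V/def2-TZVP//B3LYP-D3(BJ)/def2-SVP in the gas phase. Going from electronic energy to enthalpy at B3LYP-D3(BJ)/def2-SVP in the gas phase lowers the barrier, counted from the reactant at its lowest located minimum, by 2.2 kcal/mol.

The free energy of activation is the difference in Gibbs energy between the saddle point and the starting minimum, the quantity that enters a rate expression. Here the calculation has a barrier of 52.5 kcal/mol in free energy (harmonic, 1 atm) above the reactant at its lowest located minimum at ωB97M-V/def2-TZVP//B3LYP-D3(BJ)/def2-SVP in the gas phase. Going from electronic energy to free energy (harmonic, 1 atm) at B3LYP-D3(BJ)/def2-SVP in the gas phase lowers the barrier, counted from the reactant at its lowest located minimum, by 3.2 kcal/mol.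

Does the treatment of the low modes matter? The answer comes as a barrier of 52.6 kcal/mol in free energy (low modes after Grimme, 1 atm) above the reactant at its lowest located minimum at ωB97M-V/def2-TZVP//B3LYP-D3(BJ)/def2-SVP in the gas phase. Going from electronic energy to free energy (low modes after Grimme, 1 atm) at B3LYP-D3(BJ)/def2-SVP in the gas phase lowers the barrier, counted from the reactant at its lowest located minimum, by 3.1 kcal/mol.

And the standard state? The harmonic treatment now stands at a barrier of 52.5 kcal/mol in free energy (harmonic, 1 M) above the reactant at its lowest located minimum at ωB97M-V/def2-TZVP//B3LYP-D3(BJ)/def2-SVP in the gas phase. The other treatment stands at a barrier of 52.6 kcal/mol in free energy (low modes after Grimme, 1 M) above the reactant at its lowest located minimum at ωB97M-V/def2-TZVP//B3LYP-D3(BJ)/def2-SVP in the gas phase. Going from electronic energy to free energy (harmonic, 1 M) at B3LYP-D3(BJ)/def2-SVP in the gas phase lowers the barrier, counted from the reactant at its lowest located minimum, by 3.2 kcal/mol. Going from electronic energy to free energy (low modes after Grimme, 1 M) at B3LYP-D3(BJ)/def2-SVP in the gas phase lowers the barrier, counted from the reactant at its lowest located minimum, by 3.1 kcal/mol.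

One question remains open: what happens when the geometries are held still and the method alone is exchanged? With the saddle point and the minima on both sides kept as optimised at B3LYP-D3(BJ)/def2-SVP, the barrier in electronic energy above the reactant at its lowest located minimum in the gas phase comes to 53.6 kcal/mol at B3LYP-D3(BJ)/def2-SVP, 52.9 kcal/mol at B3LYP/6-31G(d), 49.8 kcal/mol at B3LYP-D3(BJ)/def2-TZVP, 61.7 kcal/mol at ωB97X-D/def2-SVP and 55.7 kcal/mol at ωB97M-V/def2-TZVP. Take each in turn: set against B3LYP-D3(BJ)/def2-SVP, B3LYP/6-31G(d)//B3LYP-D3(BJ)/def2-SVP moves the barrier, counted from the reactant at its lowest located minimum, by 0.7 kcal/mol, which counts as about the same, both in electronic energy in the gas phase. Next, set against B3LYP-D3(BJ)/def2-SVP, B3LYP-D3(BJ)/def2-TZVP//B3LYP-D3(BJ)/def2-SVP lowers the barrier, counted from the reactant at its lowest located minimum, by 3.9 kcal/mol, both in electronic energy in the gas phase. Then, set against B3LYP-D3(BJ)/def2-SVP, ωB97X-D/def2-SVP//B3LYP-D3(BJ)/def2-SVP raises the barrier, counted from the reactant at its lowest located minimum, by 8.1 kcal/mol, both in electronic energy in the gas phase.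

Where does the step lead, once the carbon monoxide has gone?

The path has a reaction energy of 29.3 kcal/mol in electronic energy between the minima at the two ends of the path at B3LYP-D3(BJ)/def2-SVP in the gas phase.

The step has a reaction energy of 25.1 kcal/mol in electronic energy between the minima at the two ends of the path at ωB97M-V/def2-TZVP//B3LYP-D3(BJ)/def2-SVP in the gas phase.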